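`C[c:4]1[n:6][n:10][cH:7][n:9][n:2]1.C1CC([CH:5]=[CH2:1])C1`

A methyl group sits on C4 of the azine `C[c:4]1[n:6][n:10][cH:7][n:9][n:2]1`, and a hydrogen sits on C7, the carbon opposite it in the ring; a cyclobutyl group and a hydrogen sit on C5 of the alkene `[CH2:1]=[CH:5]C1CCC1`, and its other alkene carbon, C1, is a methylene end with two hydrogens. The ring neighbours of C4 are N2 and N6, those of C7 are N9 and N10, and the nitrogen atoms are bonded in two pairs, N2 with N9 and N6 with N10. The azine ring holds six atoms, four of them nitrogen and two of them carbon; the ring of the cyclobutyl group holds four carbons and stays unchanged from one side of the reaction to the other. The reaction as drawn is `C[c:4]1[n:6][n:10][cH:7][n:9][n:2]1.C1CC([CH:5]=[CH2:1])C1>>C[C@@:4]12[N:6]=[N:10][C@@H:7]([N:9]=[N:2]1)[CH2:1][C@H:5]2C1CCC1`. As drawn, from left to right, this step is a Diels-Alder reaction of an azine with an alkene.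

The two ends of the alkene become bonded to the two ring carbons of the azine. C4-C5 forms between the carbon with the methyl group and the carbon with the cyclobutyl group, and C7-C1 forms between the ring carbon with its hydrogen and the methylene end. Two bonds form, and none breaks outright. C5-C1 drops to a single bond. In the azine ring, C4-N2, C4-N6, N9-C7 and N10-C7 each drop to a single bond. N2-N9 rises to a double bond, and N6-N10 rises to a double bond. In the product `C[C@:4]12[N:6]=[N:10][C@H:7]([CH2:1][C@H:5]1C1CCC1)[N:9]=[N:2]2`, C4 carries the methyl group, N2, N6 and C5, and C7 carries a hydrogen, N9, N10 and C1. These two carbons are joined by three bridges of two atoms each: N6 and N10, N2 and N9, C5 and C1. All six atoms of the azine ring remain in the product, and the methyl and cyclobutyl groups stand on the neighbouring carbons C4 and C5. The product as drawn has defined stereocentres at C4, C5 and C7.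

A bond's progress is the share made of its change in Wiberg bond order from end to end of the path; the energies, electronic, in the gas phase, at B3LYP-D3(BJ)/def2-SVP, count from the complex of the two partners. The barrier comes to 15.6 kcal/mol, the reaction energy to -16.2 kcal/mol. The saddle point in numbers: C4-C5 2.26 Å (bond order 0.31) and C7-C1 2.07 Å (bond order 0.41). At the saddle point the two forming bonds have come 39% of their way on the mean; its class, 210 steps computed alike, has a median of 42%, with eight of ten from 39% to 44%: this step lies at the lower edge of that span. Of these steps the half with a reaction energy of -7.0 kcal/mol or under has its saddle points at a median of 41%, the other half at 43%: in this class the bonds have come less far at the saddle points of the more downhill steps; this step is of the more downhill half. Three classes computed alike, in the order of their median reaction energies, each with that median and with the median of how far the bonds have come at its saddle points: 78 steps of the kind a Diels-Alder reaction with an alkyne as the dienophile: -54.9 kcal/mol, 29%; 90 steps of the kind a Wolff rearrangement: -23.2 kcal/mol, 40%; this step's own class, 210 steps: -7.0 kcal/mol, 42%. On the same geometries the more reliable ωB97M-V/def2-TZVP gives this step a reaction energy of -21.5 kcal/mol. At ωB97M-V/def2-TZVP the median reaction energy for this step's class would be about -13 kcal/mol in place of -7.0 kcal/mol. At ωB97M-V/def2-TZVP the median reaction energy for the Wolff rearrangement would be about -33 kcal/mol in place of -23.2 kcal/mol.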